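What has to change for `[N:9]#[C:4][O:8][CH2:2]/[CH:7]=[CH:5]/c1ccccc1` to become `[CH2:2]=[CH:7][C@@H:5]([N:9]=[C:4]=[O:8])c1ccccc1`? One bond is made and one is lost: N9-C5 forms, and O8-C2 breaks. The drawn structures demand four further adjustments. C2-C7 rises to a double bond, while C7-C5 drops to a single bond. In the cyanate group, C4-O8 rises to a double bond, and the triple bond N9-C4 is reduced to a double one. With labels, the whole step is `c1ccc(/[CH:5]=[CH:7]/[CH2:2][O:8][C:4]#[N:9])cc1>>c1ccc([C@H:5]([N:9]=[C:4]=[O:8])[CH:7]=[CH2:2])cc1`.

How are the reacting atoms arranged when all this happens? At the saddle point C5, C7, C2, O8, C4 and N9 form a ring of six atoms. The saddle point and the minima on both sides were optimised at B3LYP-D3(BJ)/def2-SVP in the gas phase, and every other level named below is a single point on those structures.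

How high is the climb, and counted from where? A convention is needed before any energy can be read: barriers are counted from the reactant at its lowest located minimum; unless something else is named they are given in electronic energy, in the gas phase, at B3LYP-D3(BJ)/def2-SVP. On the geometry's own level the step has a barrier of 13.0 kcal/mol in electronic energy above the reactant at its lowest located minimum at B3LYP-D3(BJ)/def2-SVP in the gas phase. What lies on the far side? The calculation finds a reaction energy in electronic energy between the separate, relaxed molecules of the two sides at B3LYP-D3(BJ)/def2-SVP in the gas phase that comes to -25.9 kcal/mol.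

A sceptic now asks how the barrier looks when the level is exchanged and the structures are kept. Start with the basis set alone. That single point yields a barrier of 10.4 kcal/mol in electronic energy above the reactant at its lowest located minimum at B3LYP-D3(BJ)/def2-TZVP//B3LYP-D3(BJ)/def2-SVP in the gas phase. As for the shift, in electronic energy in the gas phase, the change from B3LYP-D3(BJ)/def2-SVP to B3LYP-D3(BJ)/def2-TZVP//B3LYP-D3(BJ)/def2-SVP lowers the barrier, counted from the reactant at its lowest located minimum, by 2.6 kcal/mol.

What of the next family of levels? Its first member returns a barrier of 22.3 kcal/mol in electronic energy above the reactant at its lowest located minimum at M06-2X/6-31G(d)//B3LYP-D3(BJ)/def2-SVP in the gas phase. Against the geometry's own level, in electronic energy in the gas phase, the change from B3LYP-D3(BJ)/def2-SVP to M06-2X/6-31G(d)//B3LYP-D3(BJ)/def2-SVP raises the barrier, counted from the reactant at its lowest located minimum, by 9.3 kcal/mol. Its second member comes out with a barrier of 20.6 kcal/mol in electronic energy above the reactant at its lowest located minimum at M06-2X/def2-TZVP//B3LYP-D3(BJ)/def2-SVP in the gas phase, and here in electronic energy in the gas phase, the change from B3LYP-D3(BJ)/def2-SVP to M06-2X/def2-TZVP//B3LYP-D3(BJ)/def2-SVP raises the barrier, counted from the reactant at its lowest located minimum, by 7.6 kcal/mol.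

Two levels remain. One of them assigns the step a barrier of 20.2 kcal/mol in electronic energy above the reactant at its lowest located minimum at ωB97X-D/def2-SVP//B3LYP-D3(BJ)/def2-SVP in the gas phase. For it, in electronic energy in the gas phase, the change from B3LYP-D3(BJ)/def2-SVP to ωB97X-D/def2-SVP//B3LYP-D3(BJ)/def2-SVP raises the barrier, counted from the reactant at its lowest located minimum, by 7.2 kcal/mol. The other brings a barrier of 17.0 kcal/mol in electronic energy above the reactant at its lowest located minimum at ωB97X-D/6-311+G(d,p)//B3LYP-D3(BJ)/def2-SVP in the gas phase. For this one, in electronic energy in the gas phase, the change from B3LYP-D3(BJ)/def2-SVP to ωB97X-D/6-311+G(d,p)//B3LYP-D3(BJ)/def2-SVP raises the barrier, counted from the reactant at its lowest located minimum, by 4.0 kcal/mol.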